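A: The bonds, as `C[C:9](=[CH2:1])[N-:7][N+:6]#[C:8]c1ccncc1>>C[C:9]1=[N:7][N:6]=[C:8](c2ccncc2)[CH2:1]1` draws them: C8-C1 forms, and it is the one new bond between atoms that start apart.

B: And what is lost?

A: No bond breaks outright. C9-C1 drops to a single bond. N7-C9 rises to a double bond. C8-N6 is drawn triple on the left and double on the right.

B: What do the two ends of the chain carry?

A: On the left, C1 is a methylene end, doubly bonded to C9, and C9 also bears a methyl group and N7. N7 has the formal minus charge, N6 has the formal plus, and C8 carries the pyridine ring. On the right the formal charges are gone.

B: What ring comes out?

A: C1, C9, N7, N6 and C8 make a five-membered ring.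

A: The step drawn here, read from left to right, is a 1,5-electrocyclisation of an N-vinyl nitrile imine.

B: Where were the geometries found?

A: The saddle point and the minima on both sides were optimised at B3LYP-D3(BJ)/def2-SVP. Every other level here is a single point on those geometries.

B: Then three things stay open. How high is the barrier to closing C8-C1? How far does that number differ from level to level? And what reaction energy goes with the step?

A: Counting needs a convention: unless something else is named, barriers are counted from the reactant at its lowest located minimum and given in electronic energy, in the gas phase, at B3LYP-D3(BJ)/def2-SVP.

B: Take the shifts before the barriers. What does going to M06-2X/6-311+G(d,p) do?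

A: Set against B3LYP-D3(BJ)/def2-SVP, M06-2X/6-311+G(d,p)//B3LYP-D3(BJ)/def2-SVP moves the barrier, counted from the reactant at its lowest located minimum, by 0.5 kcal/mol: the two values count as about the same; both barriers are in electronic energy in the gas phase.

B: And going to ωB97M-V/def2-TZVP?

A: Set against B3LYP-D3(BJ)/def2-SVP, ωB97M-V/def2-TZVP//B3LYP-D3(BJ)/def2-SVP lowers the barrier, counted from the reactant at its lowest located minimum, by 3.8 kcal/mol; both barriers are in electronic energy in the gas phase.

B: Now the barriers themselves, in the same order of levels.

A: On the geometries optimised at B3LYP-D3(BJ)/def2-SVP, the saddle point's and those of the minima on both sides, the barrier in electronic energy above the reactant at its lowest located minimum in the gas phase comes to 17.9 kcal/mol at B3LYP-D3(BJ)/def2-SVP, 17.4 kcal/mol at M06-2X/6-311+G(d,p) and 14.1 kcal/mol at ωB97M-V/def2-TZVP.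

B: What about the whole step, from the open chain to the ring? Begin with the geometry's own level.

A: The step comes out with a -40.3 kcal/mol reaction energy at B3LYP-D3(BJ)/def2-SVP in the gas phase, in electronic energy, between the reactant and the product, each at its lowest located minimum. The next single point gives a -47.8 kcal/mol reaction energy at M06-2X/6-311+G(d,p)//B3LYP-D3(BJ)/def2-SVP in the gas phase, in electronic energy, between the reactant and the product, each at its lowest located minimum. The remaining one gives a -52.1 kcal/mol reaction energy at ωB97M-V/def2-TZVP//B3LYP-D3(BJ)/def2-SVP in the gas phase, in electronic energy, between the reactant and the product, each at its lowest located minimum.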